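Two bonds concern us, and the reaction as drawn carries their labels: `CO[C@@:7]1(C)[CH-:3][N:6]1C(C)=[NH2+]>>CO/[C:7](C)=[CH:3]/[N:6]=C(\C)N`. C7-N6 breaks, and C7-C3 rises to a double bond. Let us read the left side with care. C7, C3 and N6 make a three-membered ring. C7 carries a methoxy group and a methyl group. C3 carries one hydrogen and the formal negative charge. N6 is bonded to an outer carbon, which bears a methyl group and a positively charged nitrogen joined to it by a double bond. On the right the ring is gone: we have an open chain in which C3 stays bonded to N6, N6 is doubly bonded to the outer carbon, and that carbon bears an amino group. The two formal charges have gone too.

The saddle point between these structures and the minima on both sides were optimised at B3LYP-D3(BJ)/def2-SVP in the gas phase. Every other level we look at today is a single point on those structures. We have two questions for the board. How high is the barrier out of the ring, and how large is the energy difference between the ends of the path? And how far do those numbers differ from one level to the next?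

What follows is electronic energy at B3LYP-D3(BJ)/def2-SVP in the gas phase wherever nothing else is named, with each barrier counted from the minimum at the reactant end of the path. The calculation finds a 4.5 kcal/mol barrier in electronic energy above the minimum at the reactant end of the path at B3LYP-D3(BJ)/def2-SVP in the gas phase. Between the ring and the open chain stands a reaction energy of -64.1 kcal/mol in electronic energy between the minima at the two ends of the path at B3LYP-D3(BJ)/def2-SVP in the gas phase.

Now the other levels, one name at a time. We begin with B3LYP/def2-SVP. Here the ring opening has to pass a 3.5 kcal/mol barrier in electronic energy above the minimum at the reactant end of the path at B3LYP/def2-SVP//B3LYP-D3(BJ)/def2-SVP in the gas phase. For the whole step we read a reaction energy of -65.3 kcal/mol in electronic energy between the minima at the two ends of the path at B3LYP/def2-SVP//B3LYP-D3(BJ)/def2-SVP in the gas phase.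

Next on the board is M06-2X/def2-TZVP. On those geometries we write down a 5.7 kcal/mol barrier in electronic energy above the minimum at the reactant end of the path at M06-2X/def2-TZVP//B3LYP-D3(BJ)/def2-SVP in the gas phase. The whole step comes out with a reaction energy of -63.3 kcal/mol in electronic energy between the minima at the two ends of the path at M06-2X/def2-TZVP//B3LYP-D3(BJ)/def2-SVP in the gas phase. In electronic energy in the gas phase, the change from B3LYP-D3(BJ)/def2-SVP to M06-2X/def2-TZVP//B3LYP-D3(BJ)/def2-SVP raises the barrier, counted from the minimum at the reactant end of the path, by 1.1 kcal/mol.

One name remains on the board. On the same geometries the ring opening has to pass a 4.0 kcal/mol barrier in electronic energy above the minimum at the reactant end of the path at ωB97M-V/def2-TZVP//B3LYP-D3(BJ)/def2-SVP in the gas phase. For the whole step we write down a reaction energy of -65.0 kcal/mol in electronic energy between the minima at the two ends of the path at ωB97M-V/def2-TZVP//B3LYP-D3(BJ)/def2-SVP in the gas phase. In electronic energy in the gas phase, the change from B3LYP-D3(BJ)/def2-SVP to ωB97M-V/def2-TZVP//B3LYP-D3(BJ)/def2-SVP moves the barrier, counted from the minimum at the reactant end of the path, by 0.5 kcal/mol, which counts as about the same.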